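`CC(=O)O/[CH:5]=[CH:7]/[CH:8]=[CH2:1].N#C/[CH:3]=[CH:9]/Cl`

Question: what does exchanging the methyl group on C5 for an acetoxy group do to the barrier and to the transition state of this addition of a diene to a chlorinated, cyano-bearing alkene?

The acetoxy member is `CC(=O)O/[CH:5]=[CH:7]/[CH:8]=[CH2:1].N#C/[CH:3]=[CH:9]/Cl>>CC(=O)O[C@@H:5]1[CH:7]=[CH:8][CH2:1][C@H:9](Cl)[C@H:3]1C#N`, and the methyl member is `C/[CH:5]=[CH:7]/[CH:8]=[CH2:1].N#C/[CH:3]=[CH:9]/Cl>>C[C@H:5]1[CH:7]=[CH:8][CH2:1][C@@H:9](Cl)[C@@H:3]1C#N`. In both, C5 is one end of the diene and carries the varied group, joined through oxygen in one member and through carbon in the other. C1 is the other end of the diene, a bare methylene end. On the alkene, C3 carries the cyano group and C9 carries chlorine. C5-C3 forms and C1-C9 forms. C8-C7 rises to a double bond, while C1-C8, C7-C5 and C9-C3 each drop to a single bond. The reacting atoms form a ring of six atoms, and the transition state is exo in both members. The varied group therefore sits directly on an atom that gains a bond.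

From these structures, the forecaster reasoned that electron donation from the diene into the alkene would govern the reaction. It expected the oxygen on C5 to donate more than a methyl group would. It also expected a contact between the ester carbonyl and the cyano group to add in the same direction. The forecaster concluded that the acetoxy member would have the lower barrier, and it guessed a definite size for the gap.

Energies are given in electronic energy at ωB97M-V/def2-TZVP//B3LYP-D3(BJ)/def2-SVP in the gas phase, unless something else is named, and a barrier is counted from the separated molecules. On the direction of the effect, the blind forecast that the acetoxy member would have the lower barrier does not hold: the barrier in electronic energy above the separated molecules at ωB97M-V/def2-TZVP//B3LYP-D3(BJ)/def2-SVP in the gas phase for the acetoxy member, 20.0 kcal/mol, is higher than that for the methyl member, 18.7 kcal/mol. The blind forecast of 2.0 kcal/mol for the gap by which the acetoxy member would lie below the other, both barriers taken in electronic energy above the separated molecules at ωB97M-V/def2-TZVP//B3LYP-D3(BJ)/def2-SVP in the gas phase, came out 3.3 kcal/mol too large. With the exchange on C5, the barrier in electronic energy above the separated molecules at ωB97M-V/def2-TZVP//B3LYP-D3(BJ)/def2-SVP in the gas phase of the acetoxy member lies 1.3 kcal/mol above that of the methyl member.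

The transition states come next, and for them by bond order is meant the Wiberg bond order in the IAO basis, by charge the IAO charge, at B3LYP-D3(BJ)/def2-SVP. The transition state is early in both members. The group stands on C5. The bonds to ask about are C5-C3, which closes at that atom, and then C1-C9. At the transition state of the acetoxy member, C1-C9 is further along than C5-C3. On how evenly the two forming bonds change, the synchronicity at the transition state of the acetoxy member, 0.72, is smaller than that at the transition state of the methyl member, 0.78. At C5 itself, the atom that carries the group, the charge on C5 at the transition state of the methyl member, -0.07 e, is more negative than that at the transition state of the acetoxy member, 0.11 e. For the remaining atoms and the progress of the bonds, the two members are about the same in the mean share of their change in bond order that the two forming bonds have made, the charge on C1, the charge on C9 and the charge on C3, all at the transition state.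

Where the step ends is the next point: the reaction energy in electronic energy between the separate, relaxed molecules of the two sides at ωB97M-V/def2-TZVP//B3LYP-D3(BJ)/def2-SVP in the gas phase for the methyl member, -48.0 kcal/mol, and that for the acetoxy member, -47.4 kcal/mol, are about the same. Finally, for the barriers once more, the barrier in electronic energy above the separated molecules at B3LYP-D3(BJ)/def2-SVP in the gas phase for the methyl member, 12.6 kcal/mol, and that for the acetoxy member, 13.3 kcal/mol, are about the same.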